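What has to change, bond by bond, in `C[Si:6](C)(C)[C@H:5]1[CH:4]=[CH:1][C:2](Cl)=[CH:3]1>>C[Si:6](C)(C)[C@@H:4]1[CH:5]=[CH:3][C:2](Cl)=[CH:1]1`, and what barrier does the calculation give for that change? Si6-C4 forms and Si6-C5 breaks. As drawn, from left to right, this step is a [1,5]-sigmatropic shift of a silyl group around a cyclopentadiene ring. The reactant `C[Si:6](C)(C)[C@H:5]1[CH:4]=[CH:1][C:2](Cl)=[CH:3]1` is a cyclopentadiene ring made of C5, C4, C1, C2 and C3, five carbons in all. C5 is its one saturated ring carbon. It bears a hydrogen and the silicon Si6, and Si6 carries three methyl groups, which makes the substituent a trimethylsilyl group. Within the ring, C5 is bonded to C4 on one side and to C3 on the other, both by single bonds. The ring's two double bonds are C4-C1 and C2-C3, and the single bond C1-C2 links them. C2 carries the chlorine atom; C1, C3 and C4 each carry one hydrogen. The silyl group passes from C5 to its ring neighbour C4. In the same step, C5-C3 rises to a double bond, C1-C2 rises to a double bond, C4-C1 drops to a single bond and C2-C3 drops to a single bond. The ring stays intact with its five members, and the three methyl groups, the chlorine atom and every ring hydrogen stay on the atoms that bear them. The product `C[Si:6](C)(C)[C@@H:4]1[CH:5]=[CH:3][C:2](Cl)=[CH:1]1` is an isomer of the reactant: its saturated ring carbon is now C4, which bears Si6 and a hydrogen, and its double bonds are C5-C3 and C1-C2. C2 stands one ring atom away from the silicon-bearing carbon on both sides of the arrow, through C3 in the reactant and through C1 in the product. Geometries from B3LYP-D3(BJ)/def2-SVP; on them electronic energies in the gas phase, barriers from the reactant at its lowest located minimum. Between B3LYP-D3(BJ)/def2-SVP and B3LYP-D3(BJ)/def2-TZVP this step's barrier moves by +0.4 kcal/mol: from 15.0 kcal/mol to 15.4 kcal/mol. For that change the class's median is -0.1 kcal/mol over 212 steps computed alike; eight of ten lie between -0.5 kcal/mol and +0.3 kcal/mol; this step lies over the upper end of that span. A small median move, -0.1 kcal/mol: on a next step of this class computed alike allow for 0.4 kcal/mol around the barrier at B3LYP-D3(BJ)/def2-SVP with the median added: so near the sum came to the barrier at B3LYP-D3(BJ)/def2-TZVP in eight of ten or more of these steps. On this step itself 15.0 kcal/mol with the median added gives 14.9 kcal/mol, 0.5 kcal/mol from the 15.4 kcal/mol at B3LYP-D3(BJ)/def2-TZVP: outside that allowance.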